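In `C[Si](C)(C)[CH:5]=[N+:2]=[N-:9]` the carbon C5 bears a trimethylsilyl group and one hydrogen, and it is joined through N2 to the terminal nitrogen N9. In `C[C:4]1=[CH:8]C1` the ring double bond runs between C4, which bears a methyl group, and C8, which bears a hydrogen; a methylene group closes the three-membered ring.

What must happen on the way to `C[Si](C)(C)[C@@H:5]1[N:2]=[N:9][C@H:8]2C[C@@:4]12C`? C5-C4 forms and N9-C8 forms, and C4-C8 and C5-N2 each drop to a single bond. At the saddle point the reacting atoms make up a ring of five atoms.

How high a climb would one expect from these structures alone? The forecaster reasoned that turning the two trigonal ring carbons into tetrahedral ones should relieve the three-membered ring. It reasoned that the ring alkene would already be bent toward the shape needed on the way up, so the barrier should come out low. The forecaster thought that the silyl group on C5 and the methyl group on C4 would press on each other, so the barrier should not vanish. The same relief of the ring was expected to add to the usual gain from trading pi bonds for sigma bonds, so the reaction energy should be strongly negative.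

A convention for the energies is needed at this point: unless something else is named, an energy here is an electronic energy at ωB97M-V/def2-TZVP on geometries from B3LYP-D3(BJ)/def2-SVP in the gas phase, and a barrier is counted from the separated molecules.

What does the climb come to from the free partners? The saddle point stands at a barrier in electronic energy above the separated molecules at ωB97M-V/def2-TZVP//B3LYP-D3(BJ)/def2-SVP in the gas phase that comes to 14.9 kcal/mol. On the height, the blind forecast of 11.0 kcal/mol for the barrier in electronic energy above the separated molecules at ωB97M-V/def2-TZVP//B3LYP-D3(BJ)/def2-SVP in the gas phase came out 3.9 kcal/mol too low.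

Where does the product lie? The ring closure ends with a reaction energy of -54.7 kcal/mol in electronic energy between the separate, relaxed molecules of the two sides at ωB97M-V/def2-TZVP//B3LYP-D3(BJ)/def2-SVP in the gas phase. The blind forecast of -60.0 kcal/mol for the reaction energy in electronic energy between the separate, relaxed molecules of the two sides at ωB97M-V/def2-TZVP//B3LYP-D3(BJ)/def2-SVP in the gas phase came out 5.3 kcal/mol too low.

From where else can the count start? The two partners form a complex on the way in, and from it the calculation finds a barrier in electronic energy above the complex of the two partners at ωB97M-V/def2-TZVP//B3LYP-D3(BJ)/def2-SVP in the gas phase that comes to 18.3 kcal/mol.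

What do other levels make of the same geometries? Side by side, keeping the structures of the saddle point and of the minima on both sides as B3LYP-D3(BJ)/def2-SVP gave them, the barrier in electronic energy above the separated molecules in the gas phase is 10.7 kcal/mol at B3LYP-D3(BJ)/def2-SVP, 13.5 kcal/mol at B3LYP-D3(BJ)/def2-TZVP, 16.4 kcal/mol at M06-2X/def2-TZVP, 10.4 kcal/mol at PBE0-D3(BJ)/def2-SVP and 14.9 kcal/mol at ωB97M-V/def2-TZVP.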